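How far along its path does the saddle point of this step lie, and where does that place the step among its like?

The reactant `CCC[CH2:7][C:3][O:2]C` carries two groups on its reacting carbon C3: a methoxy group, joined through O2, and a butyl chain, joined through C7. C3 has only these two neighbours as drawn, and it bears no hydrogen. C7 is the methylene carbon of that chain, directly next to C3. Beside C3, it bears H7, a second hydrogen without a label, and a propyl group. The methyl group stands on O2, so it is one atom removed from C3. No ring stands in this structure, and no atom bears a formal charge as drawn.

The reaction as drawn is `CCC[CH2:7][C:3][O:2]C>>CCC/[CH:7]=[CH:3]\[O:2]C`. As drawn, from left to right, this step is a 1,2-shift of hydrogen in a singlet carbene.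

One molecule goes to one molecule here, with no partner, and both sides hold the same atoms. The carbon skeleton is the same on both sides: an unbranched row of five carbons that ends at C3, with O2 and its methyl group beyond it. H7 is the one atom that trades one neighbour for another. It leaves C7 for the adjacent C3, so H7-C7 breaks and H7-C3 forms. One bond forms and one breaks, and both involve H7. C7-C3, a single bond in the reactant, rises to a double bond in the product `CCC/[CH:7]=[CH:3]\[O:2]C`. The product carries H7 and O2 on C3, and it carries the propyl group and the unnamed hydrogen on C7. The propyl group therefore stands on one end of the new double bond and the methoxy group on the other. O2 and its methyl group stay on C3 in both drawings. C3 goes from two neighbours to three, and C7 goes from four neighbours to three, so each end of the double bond has three neighbours in the product.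

At B3LYP-D3(BJ)/def2-SVP in the gas phase: electronic energies, counted from the minimum at the reactant end of the path; a bond's progress is the share made of its change in Wiberg bond order between the path's two ends. This step's barrier is 20.5 kcal/mol and its reaction energy -42.2 kcal/mol. At the saddle point H7-C3 measures 1.31 Å (bond order 0.48) and H7-C7 measures 1.36 Å (bond order 0.43). 52%: so far, on the mean, the two forming and breaking bonds have come at the saddle point; over 74 steps of the class, computed alike, the median is 48%, and the middle eight tenths run from 38% to 52%: this step lies at the upper edge of that span, within a point of its end. Cut in two at their median reaction energy, -53.6 kcal/mol, these steps part so: the more downhill half has its saddle points at a median of 44%, the other half at 51%: in this class the bonds have come less far at the saddle points of the more downhill steps; this step is of the less downhill half. Three classes computed alike, in the order of their median reaction energies, each with that median and with the median of how far the bonds have come at its saddle points: this step's class, 74 steps: -53.6 kcal/mol, 48%; a [2+2] cycloaddition of a ketene with a carbonyl compound to a beta-lactone, 371 steps: -30.4 kcal/mol, 34%; a 1,5-electrocyclisation of a vinyldiazo compound to a 3H-pyrazole, 70 steps: -2.4 kcal/mol, 41%. On a next step of this step's class allow for 10 points to either side of the class's median: eight of ten or more of its steps lie within that; less far the more downhill that next step is. At the more reliable ωB97M-V/def2-TZVP the median reaction energy for the 1,5-electrocyclisation of a vinyldiazo compound to a 3H-pyrazole would be about -9 kcal/mol in place of -2.4 kcal/mol.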